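`N#CC/[CH:7]=[CH:9]/[CH2:2][B:3](Cl)Cl>>N#CC[C@H:7]([CH:9]=[CH2:2])[B:3](Cl)Cl`

`Clc1ccc(/[CH:7]=[CH:9]/[CH2:2][B:3](Cl)Cl)cc1>>Clc1ccc([C@H:7]([B:3](Cl)Cl)[CH:9]=[CH2:2])cc1`

As drawn, from left to right, either reaction is a 1,3-borotropic shift of an allylboron compound.

The single change between the two structures is the group on C7: the cyanomethyl member carries a cyanomethyl group there, a methylene joined to a cyano group, and the 4-chlorophenyl member carries a benzene ring with chlorine para to the ring carbon bonded to C7. Everything else in the two reactants is identical. Each is an allylboron compound with a three-carbon chain: C7 is double-bonded to C9, C9 is single-bonded to the methylene carbon C2, and C2 holds B3, a boron atom with two chlorine atoms. In both reactions the B3-C7 bond forms and the B3-C2 bond breaks. Within the chain, C2-C9 rises to a double bond and C9-C7 drops to a single bond. The varied group stands directly on C7, an atom that gains a bond in the reaction. In each product C7 bears four different substituents: one hydrogen, B3, C9 and the varied group. C7 is therefore a stereocentre, drawn with one configuration. C9 and C2 form a terminal vinyl group, so each product is again an allylboron compound, with boron at the opposite end of the allyl unit.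

At 1.0 kcal/mol or less a gap counts as too close to call; the energies in both media rest on the geometries optimised in the gas phase; the kind of energy and the level stay the same throughout: electronic energy, at B3LYP-D3(BJ)/def2-SVP; both members' barriers are counted from the reactant at its lowest located minimum.

The cyanomethyl member comes to a barrier of 24.7 kcal/mol in the gas phase, the 4-chlorophenyl member to one of 26.1 kcal/mol: the two lie 1.4 kcal/mol apart, and the cyanomethyl member has the lower barrier.

In a conductor-like polarizable continuum model of acetonitrile the calculation gives 22.1 kcal/mol for the cyanomethyl member and 23.2 kcal/mol for the 4-chlorophenyl member: the cyanomethyl member has the lower barrier, by 1.1 kcal/mol.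

The change from the gas phase to the conductor-like model of acetonitrile moves the cyanomethyl member's barrier by -2.6 kcal/mol and the 4-chlorophenyl member's by -2.9 kcal/mol: the gap (the 4-chlorophenyl member's barrier less the cyanomethyl member's) goes from +1.4 kcal/mol to +1.1 kcal/mol and so moves by 0.3 kcal/mol.

Taking the counted pairs of the class together, 130 pairs of 95 reactions, 2.6 kcal/mol is the median size of a barrier's move and 0.3 kcal/mol that of a gap's; eight of ten gaps move by 0.5 kcal/mol or less; the order that is called in the gas phase, in 88 pairs, stands in the conductor-like model of acetonitrile in 82, is turned round in none and is too close to call in 6; the count takes in this pair too.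

When a further pair of the class is taken up, the gap in the gas phase carries over to the conductor-like model of acetonitrile as it is, within 0.5 kcal/mol in eight cases of ten; against a gap's 0.3 kcal/mol, a barrier's own median move is 2.6 kcal/mol: twice as much or more; these numbers are on the change of medium alone, not on how true the continuum model is.

For this pair the gap's move is 0.3 kcal/mol: within the 0.5 kcal/mol that covers eight cases of ten; the order of the two holds, with the cyanomethyl member the lower in the gas phase as in the conductor-like model of acetonitrile.

How often such an estimate holds was counted on some computed cases of the class; for further cases it may hold less often.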